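`[CH2:4]=[CH:9][CH:5]=[CH2:3].C[N:6]=[O:8]>>C[N:6]1[CH2:4][CH:9]=[CH:5][CH2:3][O:8]1`

`F/[CH:4]=[CH:9]/[CH:5]=[CH2:3].C[N:6]=[O:8]>>C[N:6]1[C@H:4](F)[CH:9]=[CH:5][CH2:3][O:8]1`

One class holds both reactions shown: taken from left to right as drawn, either one is a hetero-Diels-Alder reaction of a diene with a heterodienophile.

One group is changed between the two structures: one of the two hydrogens on C4 of the hydrogen member is fluorine in the fluoro member. On the left-hand side of each reaction stand two separate molecules: the open-chain diene, with C3 and C4 at its ends, and a molecule with a methyl group on N6 and a double bond between N6 and O8. On the right-hand side stands one molecule, a six-membered ring of N6, C4, C9, C5, C3 and O8. The new bonds are C4-N6 and C3-O8. C4-C9 and C5-C3 each drop to a single bond, C9-C5 rises to a double bond, and N6-O8 drops to a single bond. The fluorine stands on C4, an atom whose bonds change, on both sides: at the end of the diene on the left-hand side, and on the ring carbon bonded to N6 on the right-hand side.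

The four numbers rest on the structures optimised at B3LYP-D3(BJ)/def2-SVP, on which the harmonic frequencies are computed at the same level; either member's reaction energy is a difference between the separate, relaxed molecules of the two sides: right-hand side less left-hand side; which member has the lower, that is the more negative, reaction energy is said only for differences above 1.0 kcal/mol; the four reaction energies are computed at B3LYP-D3(BJ)/def2-SVP for the gas phase; in the free energies the temperature is 298.15 K and each molecule is an ideal gas at 1 atm; two molecules end as one in both reactions: translation and rotation are given up for vibration, a loss of entropy that the free energy counts and the electronic energy does not. The reaction energies in electronic energy are -36.1 kcal/mol (the hydrogen member) and -40.5 kcal/mol (the fluoro member); the fluoro member's reaction energy is the lower of the two, by 4.4 kcal/mol. The hydrogen member has a reaction energy of -17.4 kcal/mol in free energy, the fluoro member one of -21.1 kcal/mol; the difference comes to 3.7 kcal/mol, and the lower value belongs to the fluoro member. The fluoro member's reaction energy less the hydrogen member's equals the energy of an exchange on paper, in which the fluoro member's reaction runs forwards and the hydrogen member's backwards. From electronic energy to free energy, +18.7 kcal/mol is the shift of the hydrogen member's reaction energy and +19.4 kcal/mol that of the fluoro member's; that takes the difference from -4.4 kcal/mol to -3.7 kcal/mol: a change of 0.7 kcal/mol. The count for this class covers 479 pairs built from 470 reactions: the median sizes are 18.9 kcal/mol for the shift of a reaction energy and 0.3 kcal/mol for the change of a difference; in eight pairs out of ten the change stays at 0.7 kcal/mol or less; ranking is possible in electronic energy for 337 pairs: in free energy the ranking comes out the same in 317, opposite in none, too close to call in 20; that count includes this pair. If a further pair from the class is to be judged, take the difference in free energy to be its value in electronic energy: within 0.7 kcal/mol of that value eight times out of ten; in 317 of the 337 ranked pairs the lower member stays the same; the 0.3 kcal/mol of a difference compares with 18.9 kcal/mol for a reaction energy on its own: at least double; whether the harmonic treatment is right in itself, these counts do not say. This pair: a change of 0.7 kcal/mol in the difference, within the 0.7 kcal/mol that covers eight pairs in ten; the ranking is the same both times: the fluoro member lies lower in electronic energy and in free energy.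

How often such an estimate holds was counted on some computed cases of the class; for further cases it may hold less often.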